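In the reaction as drawn, `CC(C)[C:2](=[O:9])[N:7](C)[SiH:4](C)C>>CC(C)/[C:2]([O:9][SiH:4](C)C)=[N:7]\C`, the carbonyl carbon C2 carries an isopropyl group, and its other two neighbours are the oxygen O9 and the nitrogen N7. Besides C2, N7 bears a methyl group and the silicon Si4, which gives it three substituents and no hydrogen. Si4 bears two methyl groups and one hydrogen, and its fourth bond goes to N7.

The step drawn here, read from left to right, is a 1,3-shift of a silyl group from nitrogen to oxygen.

The reactant `CC(C)C(=O)N(C)[SiH](C)C` is an amide with a dimethylsilyl group on its nitrogen. The product `C/N=C(/O[SiH](C)C)C(C)C` is a silyl imidate, with that same group on oxygen. One molecule goes in and one comes out, and the two are isomers, with no second partner in the step.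

Si4-O9 forms, joining the silicon to the former carbonyl oxygen. Si4-N7 breaks, which parts the silicon from the nitrogen. Between the same three atoms of the amide unit, N7-C2 rises to a double bond and C2-O9 drops to a single bond. The connectivity of that unit stays as it was: O9 is bonded to C2 and C2 to N7 at both ends of the step. Si4 is the one atom that swaps one neighbour for another.

Everything else is carried through unchanged. The isopropyl group stays on C2 and the methyl group stays on N7. Si4 keeps its two methyl groups and its hydrogen, so it has four bonds on either side of the arrow. O9 goes from one neighbour in the reactant to two in the product, and N7 goes from three neighbours to two.

These drawings describe the two ends alone, and the extent of each bond's change at the saddle point lies beyond them, in the calculation. What they do give is the list of changes to follow along the path: one bond made at silicon, one bond broken at silicon, and a shift of double-bond character from the carbon-oxygen link to the carbon-nitrogen link. Both structures are neutral, and neither carries a formal charge on any atom.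

Energies are electronic, at B3LYP-D3(BJ)/def2-SVP in the gas phase, counted from the minimum at the reactant end of the path; how far a bond has come means the share made of its change in Wiberg bond order between the path's two ends. The step has a barrier of 14.8 kcal/mol and a reaction energy of +3.6 kcal/mol. The saddle point has Si4-O9 at 1.98 Å (bond order 0.42) and Si4-N7 at 2.02 Å (bond order 0.47). On the mean the two forming and breaking bonds have come 48% of their way at the saddle point; the 46 steps of its class computed alike show a median of 51%, eight of ten between 48% and 55%: this step lies at the lower edge of that span. These steps split at their median reaction energy, +9.2 kcal/mol: the less uphill half has its saddle points at a median of 49%, the other half at 53%: in this class the bonds have come less far at the saddle points of the less uphill steps; this step is of the less uphill half. Three classes computed alike, in the order of their median reaction energies, each with that median and with the median of how far the bonds have come at its saddle points: 67 steps of the kind an allylboration of an aldehyde: -36.4 kcal/mol, 38%; 94 steps of the kind a six-electron ring closure of a dienylketene to a cyclohexa-2,4-dienone: -28.2 kcal/mol, 28%; this step's own class, 46 steps: +9.2 kcal/mol, 51%.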